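Start at the reactant end of the path, with every bond still as drawn: `COC[C:7]([O:9][CH2:1][CH:8]=[CH2:5])=[CH2:2]`. O9 is the ether oxygen in the middle. On one side it holds C7, which carries a double bond to the methylene end C2 and also the methoxymethyl arm. On the other side it holds the allyl group, C1 then C8 then the terminal C5. The product is `COC[C:7](=[O:9])[CH2:2][CH2:5][CH:8]=[CH2:1]`, a ketone with a butenyl chain.

Reading one structure against the other gives the changes. C2-C5 forms, the one new bond. O9-C1 breaks. C7-O9 rises to a double bond and becomes the carbonyl, while C2-C7 drops to a single bond. In the allyl part, C1-C8 rises to a double bond and C8-C5 drops to a single bond. The methoxymethyl arm is the same in both structures. The six atoms C2, C7, O9, C1, C8 and C5 make up the ring of reacting atoms at the transition state, and the computed shape of that ring is a boat.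

That leaves the things the drawings do not tell. Where on the path does the transition state lie? How do C2-C5 and O9-C1 stand relative to each other there? How high is the barrier?

Two conventions are needed for the numbers: bond orders are Wiberg bond orders in the IAO basis and charges are IAO charges, and unless something else is named, an energy here is an electronic energy at B3LYP-D3(BJ)/def2-SVP in the gas phase, and a barrier is counted from the minimum at the reactant end of the path.

The place to begin is the start of the stretch, looking at the gap between the two carbon ends and at the ether bond: at 4% of the stretch of the path in which the bonds change the electronic energy at B3LYP-D3(BJ)/def2-SVP in the gas phase is 15.2 kcal/mol above the minimum at the reactant end of the path, with C2-C5 at 2.73 Å (bond order 0.04), O9-C1 at 1.50 Å (0.86).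

The next thing to locate is the top. In the calculation, the transition state lies at 40% of the stretch of the path in which the bonds change. As for its character, judged by how far the bond changes have come, the transition state is central. For the two key bonds, at the transition state, C2-C5 is less advanced than O9-C1. The same pair can be followed by their midpoints: O9-C1 reaches half of its change at 37% of the stretch of the path in which the bonds change, and C2-C5 reaches half of its change at 55% of that stretch. On the form of the profile, the path has a single stage.

Now the height. The path itself has a barrier in electronic energy above the minimum at the reactant end of the path at B3LYP-D3(BJ)/def2-SVP in the gas phase that comes to 28.2 kcal/mol. A single-point energy on the same geometries gives a barrier in electronic energy above the minimum at the reactant end of the path at ωB97M-V/def2-TZVP//B3LYP-D3(BJ)/def2-SVP in the gas phase that comes to 33.8 kcal/mol.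

Beyond the top, the same two distances are worth one more look, on the product side: at 77% of the stretch of the path in which the bonds change the electronic energy at B3LYP-D3(BJ)/def2-SVP in the gas phase is 12.3 kcal/mol above the minimum at the reactant end of the path, with C2-C5 at 1.94 Å (bond order 0.77), O9-C1 at 2.28 Å (0.08).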